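`COc1ccc([CH:9]=[N+:6]=[N-:5])cc1.C[C:8]#[C:2]Br>>COc1ccc([C@@H:9]2[N:6]=[N:5][C:2](Br)=[C:8]2C)cc1`

`COC(=O)[CH:9]=[N+:6]=[N-:5].C[C:8]#[C:2]Br>>COC(=O)[C@@H:9]1[N:6]=[N:5][C:2](Br)=[C:8]1C`

Each of the two reactions drawn here, read from left to right, is a 1,3-dipolar cycloaddition of a diazo compound to an alkyne.

The alkyne partner is the same in both reactions: a three-carbon chain with its triple bond between C8 and C2, a methyl group on C8 and a bromine on C2. The diazo end is the same as well: C9 carries one hydrogen and is bonded to N6, and N6 is bonded to the terminal N5, with a positive charge drawn on N6 and a negative charge on N5.

The bond changes are also shared by the 4-methoxyphenyl member and the methoxycarbonyl member. Two bonds form: C9-C8 is one new bond and N5-C2 is the other, and these close a ring. C9-N6 drops to a single bond, and C8-C2 drops to a double bond. Every atom of both partners stays in the product.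

The one thing changed is the group on C9, an atom that gains a bond. In the 4-methoxyphenyl member, that group is a benzene ring joined to C9, with a methoxy group at the ring position opposite the join. In the methoxycarbonyl member, it is a methyl ester joined to C9 through its carbonyl carbon.

Each product is a five-membered ring of C9, N6, N5, C2 and C8, with a double bond between N6 and N5 and another between C2 and C8. Bromine sits on C2, the methyl group sits on C8, and C9 holds its hydrogen and the changed group.

A gap is called only where it is larger than 1.0 kcal/mol; both kinds of energy are asked on one set of geometries, optimised at B3LYP-D3(BJ)/def2-SVP, with the harmonic frequencies from there; the level B3LYP-D3(BJ)/def2-SVP and the gas phase hold for every barrier here; for either member a barrier is the height above the separated molecules; a zero-point-corrected energy holds the electronic energy and the zero-point energy of the harmonic vibrations. In electronic energy the barrier is 13.1 kcal/mol for the 4-methoxyphenyl member and 16.6 kcal/mol for the methoxycarbonyl member; between the two lies a gap of 3.5 kcal/mol, the 4-methoxyphenyl member being the lower. The 4-methoxyphenyl member comes to a barrier of 14.1 kcal/mol in the zero-point-corrected energy, the methoxycarbonyl member to one of 17.5 kcal/mol: the two lie 3.4 kcal/mol apart, and the 4-methoxyphenyl member has the lower barrier. Going from electronic energy to the zero-point-corrected energy, the barrier of the 4-methoxyphenyl member moves by +1.0 kcal/mol, that of the methoxycarbonyl member by +0.9 kcal/mol: the gap (the methoxycarbonyl member's barrier less the 4-methoxyphenyl member's) goes from +3.5 kcal/mol to +3.4 kcal/mol and so moves by 0.1 kcal/mol. For the 327 pairs counted in this class, which 313 reactions make up, a gap moves by 0.2 kcal/mol in the median where a barrier moves by 1.1 kcal/mol (sizes alone), and by 0.3 kcal/mol or less in eight pairs of ten; of the 226 pairs whose gap is called in electronic energy, the order is kept in the zero-point-corrected energy by 219, turned round by none and too close to call for 7; this pair is among those counted. Should a further pair of this class come up, what the gap is in electronic energy serves as the estimate in the zero-point-corrected energy, and 0.3 kcal/mol is what eight of ten keep within; against a gap's 0.2 kcal/mol, a barrier's own median move is 1.1 kcal/mol: twice as much or more; what is counted is how the change of the kind of energy carries through a pair, not the error of the harmonic treatment. Worked on this pair: a move of 0.1 kcal/mol, within the 0.3 kcal/mol that eight of ten keep; the pair's order holds: the 4-methoxyphenyl member has the lower barrier in electronic energy and in the zero-point-corrected energy.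

How often such an estimate holds was counted on some computed cases of the class; for further cases it may hold less often.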